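`[H]/[N:4]=[O+:3]\[CH-:2]C.C[CH3:9]`

Two bonds have to form in this step, C2-C9 and N4-H9, and one has to break, C9-H9. The partners are `[H]/[N:4]=[O+:3]\[CH-:2]C` and `C[CH3:9]`. In the first, C2 carries a methyl group and a formal negative charge, O3 a formal positive charge, and N4 one hydrogen. In the second, C9 carries the hydrogen H9. The drawn product `C[CH:2]([O:3][NH2:4])[CH2:9]C` has C2 bonded to its methyl group, to O3 and to C9, and N4 now carries two hydrogens, the former H9 among them. So H9 passes from C9 to N4 while C9 joins C2.

On which structures do the energies of this step rest? The saddle point and the minima on both sides were optimised at B3LYP-D3(BJ)/def2-SVP in the gas phase. Every other level in this text is a single point on those structures.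

How high is the barrier on the level of the optimisation? The level is B3LYP-D3(BJ)/def2-SVP in the gas phase and the energies are given in electronic energy, unless something else is named; a barrier is counted from the separated molecules. The calculation finds a barrier of 23.3 kcal/mol in electronic energy above the separated molecules at B3LYP-D3(BJ)/def2-SVP in the gas phase.

What do the other levels give for the same structures? Take the level of the same name with its dispersion term removed, on the same basis set. There the energies yield a barrier of 28.0 kcal/mol in electronic energy above the separated molecules at B3LYP/def2-SVP//B3LYP-D3(BJ)/def2-SVP in the gas phase. Next comes a change of both functional and basis set, with a barrier of 24.7 kcal/mol in electronic energy above the separated molecules at M06-2X/def2-TZVP//B3LYP-D3(BJ)/def2-SVP in the gas phase as the result. On that same basis set, another functional gives a barrier of 24.0 kcal/mol in electronic energy above the separated molecules at ωB97M-V/def2-TZVP//B3LYP-D3(BJ)/def2-SVP in the gas phase.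

How large is each shift against the geometry's own level, and in which direction? Start with the dispersion term. At B3LYP-D3(BJ)/def2-SVP, in electronic energy, the D3(BJ) dispersion term lowers the barrier, counted from the separated molecules, by 4.7 kcal/mol. Now the two levels on the other basis set. Going from B3LYP-D3(BJ)/def2-SVP to M06-2X/def2-TZVP//B3LYP-D3(BJ)/def2-SVP, in electronic energy in the gas phase, raises the barrier, counted from the separated molecules, by 1.4 kcal/mol. One level remains. Going from B3LYP-D3(BJ)/def2-SVP to ωB97M-V/def2-TZVP//B3LYP-D3(BJ)/def2-SVP, in electronic energy in the gas phase, moves the barrier, counted from the separated molecules, by 0.7 kcal/mol, which counts as about the same.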